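`N#CC[N:9]=[N+:1]=[N-:5].C1CC([CH:3]=[CH2:6])C1`

Student: How high is the barrier of this cycloaddition, and which number belongs to which level of theory?

Tutor: Start with the ring of five atoms in which the bonds change at the saddle point: N9, N1 and N5 of the azide, C3 and C6 of the alkene. The whole step is `N#CC[N:9]=[N+:1]=[N-:5].C1CC([CH:3]=[CH2:6])C1>>N#CC[N:9]1[N:1]=[N:5][C@H:3](C2CCC2)[CH2:6]1`. The azide `N#CC[N:9]=[N+:1]=[N-:5]` carries a cyanomethyl group on N9, and N5 is its free end with the formal negative charge. The alkene `C1CC([CH:3]=[CH2:6])C1` bears a cyclobutyl group on C3, while C6 is the methylene end. Two bonds form: N9-C6 closes between the substituted nitrogen and the methylene carbon, and N5-C3 closes between the terminal nitrogen and the carbon that holds the cyclobutyl group. As drawn, C6-C3 drops to a single bond and N9-N1 drops to a single bond as well. What results is `N#CC[N:9]1[N:1]=[N:5][C@H:3](C2CCC2)[CH2:6]1`, in which the cyclobutyl group stands on the carbon next to N5.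

The saddle point and the minima on both sides were optimised at B3LYP-D3(BJ)/def2-SVP in the gas phase. Every other level is a single point on those structures. That leaves several things open. How high is the barrier at the geometry's own level? What does each further level give for it? What does each give for the reaction energy? By how much, and which way, is each barrier shifted against the geometry's own level?

Before any energy, one convention: unless something else is named, an energy here is an electronic energy at B3LYP-D3(BJ)/def2-SVP in the gas phase, and a barrier is counted from the separated molecules.

Now the barriers, one functional after another and one basis set after another. In the calculation, with the saddle point and the minima on both sides kept as optimised at B3LYP-D3(BJ)/def2-SVP, the barrier in electronic energy above the separated molecules in the gas phase comes to 11.3 kcal/mol at B3LYP-D3(BJ)/def2-SVP, 9.6 kcal/mol at B3LYP-D3(BJ)/6-31G(d), 14.2 kcal/mol at M06-2X/6-31G(d), 11.3 kcal/mol at PBE0-D3(BJ)/def2-SVP, 14.4 kcal/mol at PBE0-D3(BJ)/def2-TZVP and 17.3 kcal/mol at ωB97M-V/def2-TZVP.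

The reaction energies come next, in the same order of levels. For the geometry's own level the calculation finds a -33.5 kcal/mol reaction energy in electronic energy between the separate, relaxed molecules of the two sides at B3LYP-D3(BJ)/def2-SVP in the gas phase. The second entry is a -35.4 kcal/mol reaction energy in electronic energy between the separate, relaxed molecules of the two sides at B3LYP-D3(BJ)/6-31G(d)//B3LYP-D3(BJ)/def2-SVP in the gas phase. Then comes a -41.0 kcal/mol reaction energy in electronic energy between the separate, relaxed molecules of the two sides at M06-2X/6-31G(d)//B3LYP-D3(BJ)/def2-SVP in the gas phase. The next single point yields a -41.3 kcal/mol reaction energy in electronic energy between the separate, relaxed molecules of the two sides at PBE0-D3(BJ)/def2-SVP//B3LYP-D3(BJ)/def2-SVP in the gas phase. With the other basis set for that functional there is a -35.8 kcal/mol reaction energy in electronic energy between the separate, relaxed molecules of the two sides at PBE0-D3(BJ)/def2-TZVP//B3LYP-D3(BJ)/def2-SVP in the gas phase. The sixth value is a -35.8 kcal/mol reaction energy in electronic energy between the separate, relaxed molecules of the two sides at ωB97M-V/def2-TZVP//B3LYP-D3(BJ)/def2-SVP in the gas phase.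

Finally the shifts of the barrier, again level by level. Set against B3LYP-D3(BJ)/def2-SVP, B3LYP-D3(BJ)/6-31G(d)//B3LYP-D3(BJ)/def2-SVP lowers the barrier, counted from the separated molecules, by 1.7 kcal/mol, both in electronic energy in the gas phase. Set against B3LYP-D3(BJ)/def2-SVP, M06-2X/6-31G(d)//B3LYP-D3(BJ)/def2-SVP raises the barrier, counted from the separated molecules, by 2.9 kcal/mol, both in electronic energy in the gas phase. Set against B3LYP-D3(BJ)/def2-SVP, PBE0-D3(BJ)/def2-SVP//B3LYP-D3(BJ)/def2-SVP moves the barrier, counted from the separated molecules, by 0.0 kcal/mol, which counts as about the same, both in electronic energy in the gas phase. Set against B3LYP-D3(BJ)/def2-SVP, PBE0-D3(BJ)/def2-TZVP//B3LYP-D3(BJ)/def2-SVP raises the barrier, counted from the separated molecules, by 3.2 kcal/mol, both in electronic energy in the gas phase. Set against B3LYP-D3(BJ)/def2-SVP, ωB97M-V/def2-TZVP//B3LYP-D3(BJ)/def2-SVP raises the barrier, counted from the separated molecules, by 6.1 kcal/mol, both in electronic energy in the gas phase.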